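`CCO[C:8]1=[CH:5][C@@H:4]([SiH3:7])[CH:3]=[CH:1]1`

Si7-C3 to make, Si7-C4 to break: look for those two bonds in this reaction, `CCO[C:8]1=[CH:5][C@@H:4]([SiH3:7])[CH:3]=[CH:1]1>>CCO[C:8]1=[CH:1][C@H:3]([SiH3:7])[CH:4]=[CH:5]1`. As drawn, from left to right, this step is a [1,5]-sigmatropic shift of a silyl group around a cyclopentadiene ring.

Take the reactant apart with me. What is it? The left-hand structure, `CCO[C:8]1=[CH:5][C@@H:4]([SiH3:7])[CH:3]=[CH:1]1`, is a cyclopentadiene: a ring of five carbon atoms with two double bonds and one ring carbon that has no share in either of them. Which carbon is that? It is C4, and it carries the silyl group and one hydrogen. The silicon, Si7, bears three hydrogens besides its bond to the ring. The two double bonds of the reactant are C8-C5 and C3-C1, and the single bond C1-C8 joins them.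

Where does the silicon go? It goes to C3, the ring neighbour of C4. Look at the product, `CCO[C:8]1=[CH:1][C@H:3]([SiH3:7])[CH:4]=[CH:5]1`: Si7-C3 forms, Si7-C4 breaks, and C3 is now the ring carbon with the silyl group and one hydrogen.

And the double bonds? C4-C5 rises to a double bond, and C1-C8 rises to a double bond. C3-C1 drops to a single bond, and C8-C5 drops to a single bond. You can count six bonds that change in this one step: one forms, one breaks, two go up in order and two go down.

What else stands on the ring? One group only, the ethoxy group, and its oxygen is bonded to C8 on both sides of the arrow. C8 is bonded to C5 and to C1; C5 is bonded to C4, and C1 to C3. The ethoxy group therefore stands on the ring carbon opposite the pair that the silicon moves between, two bonds from each of them. C1, C3, C4 and C5 each hold one hydrogen on both sides.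

One more thing to read off the drawing: C4 is marked as a stereocentre in the reactant, and C3 in the product. Drop the labels and the two structures have the same connections; they differ only in the stereo mark.

The question for this step is where, between these two drawn structures, its saddle point lies.

Energies are electronic, at B3LYP-D3(BJ)/def2-SVP in the gas phase, counted from the minimum at the reactant end of the path; how far a bond has come means the share made of its change in Wiberg bond order between the path's two ends. The barrier comes to 14.0 kcal/mol, the reaction energy to -2.3 kcal/mol. The saddle point has Si7-C3 at 2.17 Å (bond order 0.43) and Si7-C4 at 2.15 Å (bond order 0.44). There the two forming and breaking bonds have come 49% of their way on the mean; in its class, 152 steps computed alike, the median is 51% and eight of ten lie between 49% and 54%: this step lies at the lower edge of that span. Halved at the median of their reaction energies, +1.4 kcal/mol, these steps show a median of 50% at the saddle points of the half with the lower reaction energies and of 52% in the other half: in this class the bonds have come less far at the saddle points of the steps with the lower reaction energies; this step is of the half with the lower reaction energies. Beside two other classes computed alike, from the most downhill on, each with its median reaction energy and the median of how far the bonds have come at its saddle points: a 1,3-dipolar cycloaddition of an azimine to an alkyne, 158 steps: -51.5 kcal/mol, 30%; a Claisen-type [3,3]-sigmatropic rearrangement of an allyl vinyl or allyl aryl ether, sulfide or amine, 2,117 steps: -16.3 kcal/mol, 44%; this step's class, 152 steps: +1.4 kcal/mol, 51%.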